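I start with the drawing. `CO[C@@H:3]1[C:9](=O)[CH:4]=[C:8]1OC(F)(F)F>>CO/[CH:3]=[C:8](\OC(F)(F)F)[CH:4]=[C:9]=O`. C3 carries a methoxy group and one hydrogen. C9, next to it, is the carbonyl carbon. C8, on the other side of C3, carries a trifluoromethoxy group. C4 carries one hydrogen and shares the ring double bond with C8. The ring has four atoms: C3, C9, C4 and C8. So the methoxy group stands directly on one end of the bond that breaks.

The step drawn here, read from left to right, is an electrocyclic ring opening of a cyclobutenone to a vinylketene.

Which bonds move? C9-C3 breaks. C9-C4 rises to a double bond. C8-C3 rises to a double bond. C4-C8 drops to a single bond. C9 keeps its oxygen, so a ketene unit appears at that end.

Now, what would one expect from these structures alone? The forecaster reasoned that the bond breaking and the shift of the pi electrons should happen together through a single transition state, with no intermediate on the way. The forecaster expected the methoxy oxygen to mix its lone pair with the breaking bond. It reasoned that this mixing should bring the barrier below that of the bare ring. The forecaster thought the loss of the four-membered ring and the new conjugated ketene should help as well. It expected the trifluoromethoxy group to matter little. The forecaster judged that bond breaking and pi reorganisation would be balanced at the saddle point, so the transition state should sit at a central position.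

Enough from the drawing. I turn to the calculation and fix my yardstick. Barriers are counted from the minimum at the reactant end of the path; unless something else is named they are given in electronic energy, in the gas phase, at B3LYP-D3(BJ)/def2-SVP. By bond order is meant the Wiberg bond order in the IAO basis, by charge the IAO charge.

I watch C9-C3, the bond that breaks. At 27% of the stretch of the path in which the bonds change the electronic energy at B3LYP-D3(BJ)/def2-SVP in the gas phase is 12.7 kcal/mol above the minimum at the reactant end of the path, with C9-C3 at 1.78 Å (bond order 0.73).

Where does the transition state lie? The transition state lies at 51% of the stretch of the path in which the bonds change.

I want the height of that saddle point next. The calculation gives a 19.3 kcal/mol barrier in electronic energy above the minimum at the reactant end of the path at B3LYP-D3(BJ)/def2-SVP in the gas phase. Beside it comes a 24.1 kcal/mol barrier in electronic energy above the minimum at the reactant end of the path at ωB97M-V/def2-TZVP//B3LYP-D3(BJ)/def2-SVP in the gas phase.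

Now the height. The blind forecast of 25.0 kcal/mol for the barrier in electronic energy above the minimum at the reactant end of the path at B3LYP-D3(BJ)/def2-SVP in the gas phase came out 5.7 kcal/mol too high.

The blind forecast that the transition state would be central holds: judged by how far the bond changes have come, the transition state is central.

As for the shape of the path, the forecast that the path would run in one stage holds: along the path the bonds change in one stage.

Then I check C9-C3 again. At 98% of the stretch of the path in which the bonds change the electronic energy at B3LYP-D3(BJ)/def2-SVP in the gas phase is 8.2 kcal/mol above the minimum at the reactant end of the path, with C9-C3 at 2.58 Å (bond order 0.08). At 98% of that stretch the path is not yet at its end: the energy there lies 11.1 kcal/mol above the minimum at the product end of the path. The step closes with a reaction energy in electronic energy between the minima at the two ends of the path at B3LYP-D3(BJ)/def2-SVP in the gas phase that comes to -2.9 kcal/mol.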